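The ring of atoms in which the bonds change is built from the two partners in `[CH:9]#[N+:5][NH-:6].C/[CH:2]=[CH:4]/[N+](=O)[O-]>>C[C@H:2]1[CH:9]=[N:5][NH:6][C@@H:4]1[N+](=O)[O-]`. Read it by finding the ends that join. The partner `[CH:9]#[N+:5][NH-:6]` is a chain of three heavy atoms: C9 carries one hydrogen and is triply bonded to N5, N5 bears the formal plus charge, and N6, at the other end of the chain, carries one hydrogen and the formal minus charge. The partner `C/[CH:2]=[CH:4]/[N+](=O)[O-]` is an alkene drawn trans, with a methyl group on C2, a nitro group on C4 and a double bond between those two carbons.

The chain has two ends and the alkene has two carbons, and the drawing tells us which goes to which: C9 joins C2, and N6 joins C4. So two bonds form, C9-C2 and N6-C4. At the transition state the reacting atoms C9, N5, N6, C4 and C2 form a ring of five atoms, and the methyl and nitro groups stand outside it on C2 and C4.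

C2-C4 drops to a single bond. C9-N5 is drawn triple on the left and double on the right. The formal charges on N5 and N6 are gone from the drawn product, while the nitro group keeps its own.

The product `C[C@H:2]1[CH:9]=[N:5][NH:6][C@@H:4]1[N+](=O)[O-]` has a ring of five atoms, running C2, C9, N5, N6, C4 and back to C2. Its nitro group stands on the carbon bonded to N6, its methyl group on the carbon bonded to C9, and C2 and C4 are both drawn as stereocentres. All of this belongs to one reaction step.

No structure was relaxed in a solvent: each number there rests on single points at the gas-phase geometries and is set against the gas phase; energies are electronic, at B3LYP-D3(BJ)/def2-SVP, the barrier counted from the complex of the two partners; 0.5 kcal/mol or less counts as about the same. For this step the calculation finds a barrier of 8.9 kcal/mol in the gas phase. The conductor-like model lowers the barrier by 2.2 kcal/mol in acetonitrile and lowers it by 1.2 kcal/mol in toluene. SMD lowers the barrier by 2.4 kcal/mol in acetonitrile and lowers it by 1.2 kcal/mol in toluene. The conductor-like model and SMD lie within 0.5 kcal/mol of each other in the barrier, for each solvent. Charges are IAO charges. The labelled atoms are C9, N5 and N6 of the chain and C2 and C4 of the alkene, where C9-C2 and N6-C4 form, C2-C4 drops to a single bond and C9-N5 is drawn double in the product. The labelled atoms bear 0.21 e less charge, whatever its sign, at the transition state than at the reactant end of the path. In every 100 steps computed alike whose labelled atoms bear over 0.10 e less charge, signs aside, at the transition state, acetonitrile in the conductor-like model lowers the barrier in 31, raises it in 33 and leaves it about the same in 36: this step belongs to the 31 with the lower barrier; in SMD acetonitrile lowers this step's barrier.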